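Put yourself where the forecaster stood. It could see the structures, the bonds that change, the level and the medium; it could see no number from the calculation. Here is the step: `CCOC(=O)[C:3]1([Se@:6](C)=[O:2])CC[CH2:9]1>>CCOC(=O)[C:3]1=[CH:9]CC1.C[Se:6][OH:2]`. The step drawn here, read from left to right, is a selenoxide syn elimination.

What do you see on the left? C3 carries the ester group and Se6, and C3 and C9 are neighbours in a ring of four carbons. Se6 bears a methyl group and is double-bonded to O2, and H9 sits on C9. Which bonds must change? H9-O2 forms, while H9-C9 and C3-Se6 break. C9-C3 rises to a double bond and Se6-O2 drops to a single bond. The reacting atoms form a ring of five atoms: C3, Se6, O2, H9 and C9. On the right, the four-membered ring keeps its size and holds a double bond, and the selenium leaves in a small molecule with the former H9 on O2.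

How high should the climb be? The forecaster reasoned that the small ring would hold O2 within reach of H9 at little torsional cost. It expected the ester group to conjugate with the forming double bond and to ease the loosening of C3-Se6. The forecaster reasoned that tension would build up as a double bond entered so small a ring. It also expected the fully substituted C3 to hinder the departing selenium, but this was mistaken: such substitution normally eases the selenium's departure. The forecaster concluded that a facile elimination would still carry a penalty for the ring.

And the geometry? The forecaster expected H9-C9 to be strongly stretched yet unbroken at the transition state. C3-Se6 should have loosened only in part, since a heavy, polarisable selenium bond was thought to stretch easily. The transition state as a whole should sit midway between reactant and product.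

Now the calculation, and the barrier. The level is ωB97M-V/def2-TZVP//B3LYP-D3(BJ)/def2-SVP in the gas phase, the energies are given in electronic energy and a barrier is counted from the reactant at its lowest located minimum, unless something else is named. It gives a 27.1 kcal/mol barrier at ωB97M-V/def2-TZVP//B3LYP-D3(BJ)/def2-SVP in the gas phase, in electronic energy, above the reactant at its lowest located minimum. The blind forecast of 22.0 kcal/mol for the barrier in electronic energy above the reactant at its lowest located minimum at ωB97M-V/def2-TZVP//B3LYP-D3(BJ)/def2-SVP in the gas phase proved 5.1 kcal/mol too low. For the whole step you get a 6.9 kcal/mol reaction energy at ωB97M-V/def2-TZVP//B3LYP-D3(BJ)/def2-SVP in the gas phase, in electronic energy, between the separate, relaxed molecules of the two sides.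

What does the saddle point look like? It has a single imaginary frequency of 909i cm-1, and the path runs in one stage. Of the stretching of the three forming and breaking bonds in the imaginary mode, H9-O2 makes up 56%, and of the stretching of the three forming and breaking bonds in the imaginary mode, H9-C9 makes up 44%. Of the stretching of the three forming and breaking bonds in the imaginary mode, C3-Se6 makes up 0%.

Take the bond that gives up the hydrogen. You start from H9-C9 at 1.10 Å at the reactant end of the path and arrive at H9-C9 at 1.29 Å at the transition state. The forecast of 1.35 Å for H9-C9 proved 0.06 Å too long, which counts as a hit. On the oxygen side, the saddle point has H9-O2 at 1.31 Å, and then comes H9-O2 at 0.98 Å at the product end of the path. What about the selenium? You begin with C3-Se6 at 2.04 Å at the reactant end of the path and reach C3-Se6 at 2.58 Å at the transition state. The forecast of 2.35 Å for C3-Se6 proved 0.23 Å too short.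

How far has each bond come? Bond orders are Wiberg bond orders in the IAO basis and charges are IAO charges, at B3LYP-D3(BJ)/def2-SVP. The optimised structure has an H9-C9 bond order of 0.51 at the transition state beside an H9-O2 bond order of 0.38. Around the selenium you find a C3-Se6 bond order of 0.35 and an Se6-O2 bond order of 1.10, and the ring bond carries a C9-C3 bond order of 1.28. The bond order of C3-Se6 at the transition state, 0.35, is smaller than that of H9-C9, 0.51. Now the charges: set Se6 with a charge of 1.09 e at the reactant end of the path beside Se6 with a charge of 0.71 e at the transition state. For the oxygen, compare O2 with a charge of -0.86 e at the reactant end of the path with O2 with a charge of -0.70 e at the transition state. And the hydrogen's two bonds? Along the path H9-C9 and H9-O2 change together, and H9-C9 and H9-O2 are about equally far along at the transition state. H9-C9 stands at 47% of its change in bond order at the transition state, and H9-O2 stands at 44% of its change in bond order. C3-Se6 stands at 56% of its change in bond order. The three forming and breaking bonds have made 49% of their change in bond order on average. The blind forecast that the transition state would be central holds: the transition state is central.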